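`Fc1ccc([C:4]#[N+:7][O-:1])cc1.C[C:6](C)=[CH2:2]>>C[C:6]1(C)[C:4](c2ccc(F)cc2)=[N:7][O:1][CH2:2]1`

`Fc1ccc([C:4]#[N+:7][O-:1])cc1.C[C:6](Br)=[CH2:2]>>C[C@:6]1(Br)[C:4](c2ccc(F)cc2)=[N:7][O:1][CH2:2]1`

Taken from left to right as drawn, the one reaction is a 1,3-dipolar cycloaddition of a nitrile oxide to an alkene and so is the other.

The single change between the two structures stands on C6: where the methyl member has a second methyl group, the bromo member has a bromine atom. On the left-hand side of each reaction stand two separate molecules. One, the same in both members, is the nitrile oxide, a chain of C4, N7 and O1 with a fluorophenyl ring on C4, a positive formal charge on N7 and a negative formal charge on O1. The other is the alkene, with its double bond C6-C2: C2 is a methylene end, and C6 bears one methyl group and the varied group. On the right-hand side of each reaction stands one molecule, built on a five-membered ring of O1, N7, C4, C6 and C2. This side has two bonds that the left-hand side lacks: C4-C6 and O1-C2. No bond is gone outright, but C6-C2 drops to a single bond, C4-N7, drawn triple on the left, is a double bond on the right, and the formal charges on N7 and O1 are gone. The varied group sits directly on C6, an atom whose bonds change: on the left an alkene carbon, on the right a ring carbon bonded to C4 and C2.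

Lower means more negative or less positive, and a lower member is named only where the two differ by more than 1.0 kcal/mol; the four numbers rest on the structures optimised at B3LYP-D3(BJ)/def2-SVP; the four reaction energies are electronic energies, computed for the gas phase; for both members the reaction energy is taken between the separate, relaxed molecules of the two sides, right-hand side less left-hand side.

At B3LYP-D3(BJ)/def2-SVP the methyl member shows a reaction energy of -39.2 kcal/mol, the bromo member one of -42.0 kcal/mol, so that the bromo member lies 2.8 kcal/mol lower.

The methyl member's reaction energy at ωB97M-V/def2-TZVP amounts to -46.0 kcal/mol, the bromo member's to -47.4 kcal/mol, so that the bromo member lies 1.4 kcal/mol lower.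

The difference, the bromo member's reaction energy less the methyl member's, is itself a reaction energy: that of a formal exchange, the bromo member's reaction run forwards and the methyl member's run backwards.

As the level changes, the methyl member's reaction energy shifts by -6.8 kcal/mol, the bromo member's by -5.4 kcal/mol; with its sign, the difference is -2.8 kcal/mol before and -1.4 kcal/mol after the change, 1.4 kcal/mol apart.

From 961 reactions of this class 865 pairs were formed and counted: by size, reaction energies shift by 7.1 kcal/mol in the median and differences change by 0.5 kcal/mol; eight in ten differences change by no more than 1.1 kcal/mol; a lower member is named at B3LYP-D3(BJ)/def2-SVP in 624 pairs; at ωB97M-V/def2-TZVP that member stays lower in 542, gives way in none, and the call is too close in 82; this pair is part of that count.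

Looking ahead to the next pair of this class, take the difference at ωB97M-V/def2-TZVP to be its value at B3LYP-D3(BJ)/def2-SVP: within 1.1 kcal/mol of that value eight times out of ten; the ranking is kept in 542 of 624 ranked pairs; single reaction energies are shifted at least twice as much, 7.1 kcal/mol against 0.5 kcal/mol in the median; whether either level is right in itself, these counts do not say.

The rule, applied to this pair, misses by 1.4 kcal/mol, outside the 1.1 kcal/mol allowed; the bromo member stays the lower member, at B3LYP-D3(BJ)/def2-SVP and at ωB97M-V/def2-TZVP.

How often such an estimate holds was counted on some computed cases of the class; for further cases it may hold less often.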